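The forecaster had the drawn structures, the bonds that change, the level of theory and the medium in front of it. It could see no energy, no length and no bond order of the calculation, and everything it said had to come from the drawing alone.

The reaction as drawn is `c1ccc([C:1]#[N+:8][CH2-:4])cc1.FC(F)[C:7]#[CH:2]>>FC(F)[C:7]1=[CH:2][CH2:4][N:8]=[C:1]1c1ccccc1`. As drawn, from left to right, this step is a 1,3-dipolar cycloaddition of a nitrile ylide to an alkyne. Here partner A is `[CH2-:4][N+:8]#[C:1]c1ccccc1`, which bears C1, C4 and N8, and partner B is `[CH:2]#[C:7]C(F)F`, which bears C2 and C7. In partner A, C1 carries the phenyl ring and is triple-bonded to N8, which bears the formal positive charge, while the methylene end C4 bears the formal negative charge. Partner B is a terminal alkyne: C2 carries a hydrogen and C7 carries the difluoromethyl group. Two bonds form, C1-C7 and C4-C2, and no bond is drawn as breaking. The product is a five-membered ring with one nitrogen in it and no formal charges. In that ring N8 is double-bonded to C1, and C7 is double-bonded to C2.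

From these structures the forecaster reasoned that the ylide would be strongly nucleophilic, with a high-lying occupied orbital that it took, probably mistakenly, to be concentrated on C4; in such a nitrile ylide the larger coefficient is usually placed on the nitrile carbon, C1. It reasoned that the fluorines would lower the empty orbital of the alkyne and place the larger coefficient on C2. The forecaster thought C7 a more hindered and less electrophilic carbon than C2. The forecaster concluded that attack of C4 on C2 would be the main interaction, and that C4-C2 would be clearly more developed than C1-C7. The forecaster reasoned that the nucleophilic dipole and the activated alkyne should have a small orbital gap, so the barrier should be low. A low barrier on a strongly exothermic ring formation should mean an early transition state, and both forming bonds should still be long there. The forecaster expected C4-C2 to be the shorter of the two.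

The frontier orbitals of the separate molecules open the calculated side of the story, with the HOMO of partner A at -5.4 eV at B3LYP-D3(BJ)/def2-SVP facing the LUMO of partner B at -0.1 eV at B3LYP-D3(BJ)/def2-SVP. The gap from the HOMO of partner B to the LUMO of partner A at B3LYP-D3(BJ)/def2-SVP, 6.9 eV, is larger than the gap from the HOMO of partner A to the LUMO of partner B at B3LYP-D3(BJ)/def2-SVP, 5.3 eV.

Energies come next. Barriers are counted from the separated molecules; unless something else is named they are given in electronic energy with zero-point energy, in the gas phase, at ωB97M-V/def2-TZVP//B3LYP-D3(BJ)/def2-SVP. Across the whole step the calculation finds a -94.5 kcal/mol reaction energy in electronic energy with zero-point energy between the separate, relaxed molecules of the two sides at ωB97M-V/def2-TZVP//B3LYP-D3(BJ)/def2-SVP in the gas phase. The climb to the saddle point comes out as a barrier of 3.8 kcal/mol in electronic energy with zero-point energy above the separated molecules at ωB97M-V/def2-TZVP//B3LYP-D3(BJ)/def2-SVP in the gas phase. The blind forecast of 7.5 kcal/mol for the barrier in electronic energy with zero-point energy above the separated molecules at ωB97M-V/def2-TZVP//B3LYP-D3(BJ)/def2-SVP in the gas phase lies 3.7 kcal/mol over the calculated value.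

Now the geometry of that saddle point. The optimised structure has C1-C7 measuring 2.50 Å at the transition state. The forecast of 2.60 Å for C1-C7 is 0.10 Å longer than the calculated value and counts as a hit. The other forming bond shows C4-C2 measuring 2.47 Å. The forecast of 2.25 Å for C4-C2 is 0.22 Å shorter than the calculated value. The finished ring has C1-C7 measuring 1.49 Å at the product end of the path and C4-C2 measuring 1.50 Å.

On the bonding at the saddle point, bond orders are Wiberg bond orders in the IAO basis and charges are IAO charges, at B3LYP-D3(BJ)/def2-SVP. The bond order of C1-C7 at the transition state, 0.18, and that of C4-C2, 0.21, are about the same. C1-C7 has covered 16% of the way to its product bond order at the transition state, and C4-C2 has covered 19% of the way to its product bond order. These bonds are more evenly developed than the forecaster expected when it put C4-C2 clearly ahead. The two forming bonds have made 18% of their change in bond order on average. The same structure shows a C7-C2 bond order of 2.65 and a C4-N8 bond order of 1.49. Between the partners, partner A has given up 0.14 e of charge at the transition state, and partner B has taken up 0.14 e of charge at the transition state. Along the path the bonds change in one stage. The blind forecast that the transition state would be early holds: this is an early transition state.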